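The bonds that have to be made and broken are what you look for in `CCO[C@H:2]1[C:4](=O)[C:8](C)=[C:7]1C>>CCO/[CH:2]=[C:7](\C)[C:8](C)=[C:4]=O`.

As drawn, from left to right, this step is an electrocyclic ring opening of a cyclobutenone to a vinylketene.

Start with the left-hand structure. What do you see? A four-membered ring of carbons: C2 is bonded to C4 and C7, C4 to C8, and C8 to C7. Now ask what each ring atom carries. C2 is the one stereocentre of the molecule, and it bears an ethoxy group, attached through its oxygen, and a single hydrogen. C4 is the carbonyl carbon, with its oxygen doubly bonded. C8 and C7 each bear one methyl group, and they share the double bond of the ring. So the carbonyl carbon C4 and the ethoxy-bearing C2 are direct neighbours.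

Which bonds change? One bond breaks: C4-C2. No bond forms between atoms that were unbonded in the reactant. The three remaining changes are changes of order among the same four carbons. C4-C8 rises to a double bond. C7-C2 rises to a double bond. C8-C7 drops to a single bond. No atom is gained or lost, so reactant and product are isomers.

What is new in the product? The ring is gone, and an open chain runs through C2, C7, C8 and C4 to the oxygen. C4 now bears two double bonds, one to C8 and one to oxygen: this is the ketene end. C2 is no longer a stereocentre. It bears its ethoxy group and hydrogen on the new double bond to C7, and the structure is drawn with that ethoxy group cis to the methyl group on C7.

Counted from the reactant at its lowest located minimum; in this class one molecule passes through the saddle point; all at B3LYP-D3(BJ)/def2-SVP, geometries and harmonic frequencies too, as an ideal gas at 298.15 K and 1 atm.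

From electronic to Gibbs free energy a barrier adds three changes: zero-point energy, thermal enthalpy, and entropy times minus the temperature.

24.0 kcal/mol in electronic energy, 22.1 kcal/mol in free energy: a correction of -1.9 kcal/mol.

The entropy term alone comes to -0.2 kcal/mol: a single molecule keeps its translation and nearly all its rotation on the way to the saddle point.

606 reactions counted for the class: a median correction of -1.8 kcal/mol, four in five between -2.4 kcal/mol and -1.3 kcal/mol; here it lies inside that range.

For a further reaction of the class: its electronic barrier less 1.8 kcal/mol, margin 0.6 kcal/mol: enough in at least four of five counted reactions.

What the median correction gives here, 22.2 kcal/mol, misses the computed 22.1 kcal/mol by 0.1 kcal/mol: inside the margin.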